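Start with the groups around the reacting atoms in `C[Si](C)(C)C[C:6](=[C:3](C)[CH3:9])[CH:4]=[O:7]>>C[Si](C)(C)C/[C:6]([C:3](C)=[CH2:9])=[CH:4]/[OH:7]`. C6 carries a trimethylsilylmethyl group and the formyl carbon C4, which bears one hydrogen and the carbonyl oxygen O7. At the other end of the carbon-carbon double bond, C3 carries two methyl groups; one of them is C9, and H9 is one of its three hydrogens. As drawn, from left to right, this step is a [1,5] sigmatropic shift of hydrogen from a methyl group, cis to the carbonyl group, to the oxygen of an enone or enal, giving a dienol. Which atoms link the two ends of the shift? You can trace the chain C9, C3, C6, C4, O7, five atoms long, with the hydrogen H9 at its carbon end. Which bonds change? H9-C9 breaks and H9-O7 forms. C3-C6 drops to a single bond, and C4-O7 drops to a single bond. C9-C3 rises to a double bond, and C6-C4 rises to a double bond. And what is new in the product? O7 now bears the former H9 as a hydroxyl group on C4, and C9 is a methylene end on C3.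

The geometries come from B3LYP-D3(BJ)/def2-SVP; the barriers, electronic energies in the gas phase, count from the reactant at its lowest located minimum. +2.6 kcal/mol: by so much this step's barrier moves from B3LYP-D3(BJ)/def2-SVP, 27.6 kcal/mol, to ωB97M-V/def2-TZVP, 30.2 kcal/mol. The median move among 225 steps of its class computed alike is +2.9 kcal/mol; eight of ten of those steps lie between +2.1 kcal/mol and +3.7 kcal/mol: this step lies inside that span. For a next step computed alike expect the barrier at ωB97M-V/def2-TZVP within 0.8 kcal/mol of its barrier at B3LYP-D3(BJ)/def2-SVP plus the class's median: of the steps counted, eight of ten or more bear that out. With nothing added this step's barriers at B3LYP-D3(BJ)/def2-SVP and at ωB97M-V/def2-TZVP lie 2.6 kcal/mol apart; after the median is added the sum, 30.5 kcal/mol, stands 0.3 kcal/mol away, within the allowance. This step belongs to the 225 steps counted.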